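Read the groups off the drawing, `CCC[C:8]1=[C:4](C)[CH2:1][N:2]=[N:3][CH2:9]1>>CCC[C:8]([C:4](C)=[CH2:1])=[CH2:9].[N:2]#[N:3]`: a methyl group stands on C4 and a propyl chain on C8, and these two carbons lie next to the methylene carbons C1 and C9, which carry the nitrogens. The step drawn here, read from left to right, is a retro-Diels-Alder loss of dinitrogen from a 3,6-dihydropyridazine to a diene. What is the molecule on the left? It is one six-membered ring of four carbons and two nitrogens, and it holds one carbon-carbon double bond and one nitrogen-nitrogen double bond. What do you find at N2 and N3? Neither carries a hydrogen or a substituent: each is bonded to its ring carbon and to the other nitrogen. And on the right? You have two separate molecules, an open-chain diene with a four-carbon backbone and dinitrogen. Which bonds are gone? C1-N2 and C9-N3 break, and the ring opens. Does any atom take a new partner? No: every bond in the products joins atoms that are already bonded in the ring. C1-C4 rises to a double bond, and so does C8-C9. C4-C8 drops to a single bond, and N3-N2 rises to a triple bond. On the right, C1 and C9 are the terminal methylene carbons of the diene.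
Electronic energies in the gas phase are used throughout; the geometries come from B3LYP-D3(BJ)/def2-SVP and stay the same at both levels; by reaction energy is meant the difference between the separate, relaxed molecules of the two sides. From B3LYP/def2-SVP to B3LYP-D3(BJ)/def2-SVP this step's reaction energy goes from -33.4 kcal/mol to -29.3 kcal/mol: a shift of +4.1 kcal/mol. In this class, with 345 steps counted, shifts run from +3.3 kcal/mol to +5.6 kcal/mol in eight cases of ten, with a median of +3.9 kcal/mol; among those counted, this step lies inside that span. For a further step of this class, the class's rule gives its reaction energy at B3LYP-D3(BJ)/def2-SVP as the one at B3LYP/def2-SVP plus 3.9 kcal/mol; the margin is 1.7 kcal/mol (how far the span above reaches from its median); it is the shift's spread that the margin measures: how near either level comes to the true value is another matter. This step by the rule: -33.4 kcal/mol plus 3.9 kcal/mol comes to -29.5 kcal/mol; at B3LYP-D3(BJ)/def2-SVP the calculation gives -29.3 kcal/mol, 0.2 kcal/mol away, inside the margin. B3LYP-D3(BJ)/def2-SVP puts this step's reaction energy too high: on the same geometries ωB97M-V/def2-TZVP gives -35.1 kcal/mol.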